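`C[C:8](=[O:2])[CH:5]=[C:1]=[O:9].c1coc([C:6]#[CH:10])c1>>C[c:8]1[o:2][cH:10][c:6](-c2ccco2)[c:1](=[O:9])[cH:5]1`

`C[C:8](=[O:2])[CH:5]=[C:1]=[O:9].FC(F)(F)[C:6]#[CH:10]>>C[c:8]1[o:2][cH:10][c:6](C(F)(F)F)[c:1](=[O:9])[cH:5]1`

The two reactions drawn here belong to one class: read from left to right, each is a [4+2] cycloaddition of an alpha-oxoketene with an alkyne to a 4H-pyran-4-one.

Both the 2-furyl member and the trifluoromethyl member start from the same alpha-oxoketene, `C[C:8](=[O:2])[CH:5]=[C:1]=[O:9]`. In this molecule the carbonyl carbon C8, which bears a methyl group and is double-bonded to O2, is joined through the CH carbon C5 to the ketene carbon C1, itself double-bonded to O9. The chain O2, C8, C5, C1 is the four-atom unit that reacts. The partner in each member is a terminal alkyne with the triple bond C10-C6, where C10 carries hydrogen and C6 carries the substituent. Two bonds form in both reactions, O2-C10 and C1-C6, and none is drawn as breaking. O2-C8 drops to a single bond, C5-C1 drops to a single bond, and C8-C5 rises to a double bond, while C10-C6 becomes a double bond. The one group changed is the substituent on C6: in the 2-furyl member a furan ring bound through the ring carbon next to its oxygen, in the trifluoromethyl member a carbon bearing three fluorines. Either group stands directly on C6, an atom that gains a bond. The products, `C[c:8]1[cH:5][c:1](=[O:9])[c:6](-c2ccco2)[cH:10][o:2]1` and `C[c:8]1[cH:5][c:1](=[O:9])[c:6](C(F)(F)F)[cH:10][o:2]1`, contain the six-membered ring O2, C10, C6, C1, C5, C8, with O9 as the ring ketone oxygen on C1 and the methyl group on C8.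

Every barrier below is an electronic energy in the gas phase; the zero of both barriers is the separated molecules; no lower barrier is named where the two lie within 1.0 kcal/mol; no structure is optimised anew for either level: the geometries are those of B3LYP-D3(BJ)/def2-SVP.

At B3LYP-D3(BJ)/def2-SVP one finds a barrier of 16.3 kcal/mol for the 2-furyl member and of 13.8 kcal/mol for the trifluoromethyl member; the gap is 2.5 kcal/mol, and the lower barrier is the trifluoromethyl member's.

For the 2-furyl member the barrier at B3LYP-D3(BJ)/def2-TZVP is 20.3 kcal/mol, for the trifluoromethyl member it is 18.0 kcal/mol, a gap of 2.3 kcal/mol with the trifluoromethyl member as the lower.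

The change from B3LYP-D3(BJ)/def2-SVP to B3LYP-D3(BJ)/def2-TZVP moves the 2-furyl member's barrier by +4.0 kcal/mol and the trifluoromethyl member's by +4.2 kcal/mol; the gap between the two, counted as the trifluoromethyl member's barrier less the 2-furyl member's, changes from -2.5 kcal/mol to -2.3 kcal/mol, by 0.2 kcal/mol.

Over 299 counted pairs, made of 216 reactions of this class, a gap moves by 0.3 kcal/mol in the median where a barrier moves by 3.6 kcal/mol (sizes alone), and by 0.6 kcal/mol or less in eight pairs of ten; counted over the 196 pairs whose gap is called at B3LYP-D3(BJ)/def2-SVP: the same order at B3LYP-D3(BJ)/def2-TZVP in 179, the other order in none, too close to call in 17; the count holds this pair too.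

With a further pair of the class in view, the gap at B3LYP-D3(BJ)/def2-SVP stands for the gap at B3LYP-D3(BJ)/def2-TZVP, give or take 0.6 kcal/mol in eight cases of ten; a barrier by itself moves by 3.6 kcal/mol in the median, at least twice as far as a gap (0.3 kcal/mol); what is counted is how the change of level carries through a pair, not the error of either level.

Worked on this pair: a move of 0.2 kcal/mol, within the 0.6 kcal/mol that eight of ten keep; the order of the two holds, with the trifluoromethyl member the lower at B3LYP-D3(BJ)/def2-SVP as at B3LYP-D3(BJ)/def2-TZVP.

How often such an estimate holds was counted on some computed cases of the class; for further cases it may hold less often.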